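Note to self: start with the drawing. In the diazo compound `C=C[C:4](C(=O)OC)=[N+:2]=[N-:8]` the diazo carbon C4 carries a vinyl group and the ester group, and N2 joins it to the terminal nitrogen N8, which carries no substituent. In the alkyne `C[C:6]#[C:5]Br` the triple bond runs between C6, which bears a methyl group, and C5, which bears the bromine. Neither alkyne carbon has a hydrogen on it. The two ends of the dipole are C4 and N8, and each must bond to one alkyne carbon. The ring that closes holds five atoms: C4, N2, N8 and both alkyne carbons.

There are two ways to lay the alkyne across those ends. In the bromo-bearing carbon at nitrogen path, C4-C6 forms and N8-C5 forms: `C=C[C:4](C(=O)OC)=[N+:2]=[N-:8].C[C:6]#[C:5]Br>>C=C[C@@:4]1(C(=O)OC)[N:2]=[N:8][C:5](Br)=[C:6]1C`. The product `C=C[C@@:4]1(C(=O)OC)[N:2]=[N:8][C:5](Br)=[C:6]1C` has the bromine on the ring carbon bonded to N8 and the methyl group on the ring carbon bonded to C4. In the bromo-bearing carbon at carbon path the pairing swaps: C4-C5 forms and N8-C6 forms, giving `C=C[C@@:4]1(C(=O)OC)[N:2]=[N:8][C:6](C)=[C:5]1Br`, with the bromine on the ring carbon bonded to C4 and the methyl group on the ring carbon bonded to N8. In both products C4 keeps the vinyl group and the ester group.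

From the structures the forecaster reasoned that C4 would act as the nucleophilic end of the dipole and that the carbon-carbon bond would form ahead of the nitrogen-carbon bond. With C4 bonding to C6, the forecaster expected partial negative charge to collect on C5, where the bromine would stabilize it. On the rival path that charge would sit on the methyl-bearing carbon, and the forecaster thought the donating methyl group would destabilize it. The bromine would also have to approach C4, which would already carry both of its substituents. The forecaster expected that the path with the bromo-bearing carbon at nitrogen would have the lower barrier.

The level is ωB97M-V/def2-TZVP//B3LYP-D3(BJ)/def2-SVP in the gas phase and the energies are given in electronic energy, unless something else is named; a barrier is counted from the separated molecules. The blind forecast that the bromo-bearing carbon at nitrogen path would have the lower barrier does not hold: the barrier in electronic energy above the separated molecules at ωB97M-V/def2-TZVP//B3LYP-D3(BJ)/def2-SVP in the gas phase on the bromo-bearing carbon at nitrogen path, 20.8 kcal/mol, and that on the bromo-bearing carbon at carbon path, 20.8 kcal/mol, are about the same.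

Now the saddle points themselves. At the transition state of each path the reacting atoms form a ring of five atoms, and the ester carbonyl group is s-trans to the reacting C4-N2 double bond. The bond orders are of Wiberg's kind, in the IAO basis, at B3LYP-D3(BJ)/def2-SVP. The optimised structure for the pairing of C4 with C6 shows lengths of 2.36 Å for C4-C6 and 2.15 Å for N8-C5 at the transition state of the bromo-bearing carbon at nitrogen path, with a synchronicity of 0.94 at the transition state of the bromo-bearing carbon at nitrogen path. Bond by bond, at the transition state of the bromo-bearing carbon at nitrogen path, N8-C5 and C4-C6 are about equally far along. The pairing of C4 with C5 has its own structure, which shows lengths of 2.32 Å for C4-C5 and 2.20 Å for N8-C6 at the transition state of the bromo-bearing carbon at carbon path, with a synchronicity of 0.99 at the transition state of the bromo-bearing carbon at carbon path. Here too, at the transition state of the bromo-bearing carbon at carbon path, N8-C6 and C4-C5 are about equally far along. The forecast that the carbon-carbon bond would form ahead of the nitrogen-carbon bond does not hold on either path.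

Setting the two barriers against each other, the barrier in electronic energy above the separated molecules at ωB97M-V/def2-TZVP//B3LYP-D3(BJ)/def2-SVP in the gas phase of the bromo-bearing carbon at carbon path and that of the bromo-bearing carbon at nitrogen path lie 0.0 kcal/mol apart, which counts as about the same. The bromo-bearing carbon at nitrogen path and the bromo-bearing carbon at carbon path lie too close to name a winner.

How far have the forming bonds come on each path? The mean share of their change in bond order that the two forming bonds have made at the transition state of the bromo-bearing carbon at nitrogen path, 27%, and that at the transition state of the bromo-bearing carbon at carbon path, 27%, are about the same. And where on the path do the two saddle points stand? The transition state is early in both paths.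

The two ring products differ in which ring carbon bears the bromine and which the methyl group. Between them, the reaction energy in electronic energy between the separate, relaxed molecules of the two sides at ωB97M-V/def2-TZVP//B3LYP-D3(BJ)/def2-SVP in the gas phase on the bromo-bearing carbon at nitrogen path, -47.3 kcal/mol, and that on the bromo-bearing carbon at carbon path, -47.4 kcal/mol, are about the same. The same two saddle points also carry a second pair of barriers, and the barrier in electronic energy above the separated molecules at B3LYP-D3(BJ)/def2-SVP in the gas phase on the bromo-bearing carbon at nitrogen path, 16.1 kcal/mol, and that on the bromo-bearing carbon at carbon path, 16.3 kcal/mol, are about the same.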